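How high is the barrier of the step `C[C@@:6]1([CH:9]=O)[CH:2]=[CH:7][CH:4]=[C:5]1Br>>C[C:6]1=[C:5](Br)[CH:4]=[CH:7][C@H:2]1[CH:9]=O`, and what does its transition state look like?

Let us begin with what the forecaster could see, and what it could not. It had the two structures in front of it, the bonds that change, the level, the medium and the question, and not one number of the calculation. You can stand in the same place, so read the left-hand structure with me. The ring has five carbons: C6, C2, C7, C4 and C5. C6 is the saturated ring carbon. It carries a methyl group and the formyl group, whose carbon is C9. Its neighbours in the ring are C5, which bears the bromine, and C2, which bears a hydrogen. The double bonds of the ring are C2-C7 and C4-C5. Now read the right-hand structure, `C[C:6]1=[C:5](Br)[CH:4]=[CH:7][C@H:2]1[CH:9]=O`. There C9 is bonded to C2, which is now the saturated ring carbon with one hydrogen, and C6 keeps its methyl group. C9-C6 breaks and C9-C2 forms. C6-C5 rises to a double bond and C7-C4 rises to a double bond. C2-C7 drops to a single bond and C4-C5 drops to a single bond.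

As drawn, from left to right, this step is a [1,5]-sigmatropic shift of an acyl group around a cyclopentadiene ring.

What would someone expect from that alone? The forecaster reasoned that a carbonyl carbon could accept electron density into its pi system while the old bond was breaking. It reasoned that this pi system could bridge C6 and C2 in a cyclic array with partial bonding to both ring carbons. The forecaster judged that such a transition state would be stabilised more strongly than for a migrating alkyl group. The forecaster inferred a figure for the barrier from that stabilisation. Both partial bonds were expected to be long and of similar length with C9-C6 slightly the shorter of the two. The forecaster expected the transition state to be central.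

Now to the calculation. Its saddle point between the two structures has a single imaginary frequency of 472i cm-1. In that mode, C9-C2 makes up 53% of the stretching of the two forming and breaking bonds in the imaginary mode, and C9-C6 makes up 47% of the stretching of the two forming and breaking bonds in the imaginary mode.

Take the bond that must go. The optimised reactant has a C9-C6 distance of 1.55 Å at the reactant end of the path. The saddle point has a C9-C6 distance of 1.86 Å at the transition state. The forecast of 2.05 Å for C9-C6 proved 0.19 Å too long.

Turn to the bond that must come. The saddle point has a C9-C2 distance of 1.86 Å. The forecast of 2.15 Å for C9-C2 proved 0.29 Å too long. The optimised product has a C9-C2 distance of 1.54 Å at the product end of the path.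

Next comes the electronic picture of the same structure. By bond order is meant the Wiberg bond order in the IAO basis, by charge the IAO charge, at B3LYP-D3(BJ)/def2-SVP. With that meaning settled, the saddle point has a C9-C2 bond order of 0.45 at the transition state and a C9-C6 bond order of 0.45. In the ring it shows a C6-C5 bond order of 1.26 and a C7-C4 bond order of 1.43. The other two ring bonds stand at a C2-C7 bond order of 1.32 and a C4-C5 bond order of 1.41. C9-C2 has covered 46% of the way to its product bond order, and C9-C6 has covered 52% of the way to its product bond order. On average the two forming and breaking bonds stand at 49% of their change in bond order. The blind forecast that the transition state would be central holds: the transition state is central. Along the path the bonds change in one stage, and along the path C9-C6 and C9-C2 change together.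

That leaves the energies you asked about. The level is PBE0-D3(BJ)/def2-TZVP//B3LYP-D3(BJ)/def2-SVP in the gas phase, the energies are given in electronic energy and a barrier is counted from the minimum at the reactant end of the path, unless something else is named. Across the whole step the calculation gives a reaction energy of -2.5 kcal/mol between the minima at the two ends of the path, in electronic energy at PBE0-D3(BJ)/def2-TZVP//B3LYP-D3(BJ)/def2-SVP in the gas phase. For the climb itself, one set of structures, the saddle point and the minima on both sides as optimised at B3LYP-D3(BJ)/def2-SVP, gives a barrier in electronic energy above the minimum at the reactant end of the path in the gas phase of 13.9 kcal/mol at B3LYP-D3(BJ)/def2-SVP, 12.7 kcal/mol at B3LYP/6-31G(d), 13.7 kcal/mol at B3LYP-D3(BJ)/def2-TZVP, 14.7 kcal/mol at ωB97X-D/def2-SVP and 10.7 kcal/mol at PBE0-D3(BJ)/def2-TZVP. The blind forecast of 21.0 kcal/mol for the barrier in electronic energy above the minimum at the reactant end of the path at PBE0-D3(BJ)/def2-TZVP//B3LYP-D3(BJ)/def2-SVP in the gas phase proved 10.3 kcal/mol too high.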